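`C[CH:3]([C:1](=O)O)/[CH:7]=[CH:5]\[CH3:2]`

Notes to self, fragmentation by concerted elimination. The bonds change in a ring of six reacting atoms at the saddle point: C1, C3, C7, C5, C2 and H2. Going round it in the labelled acid `C[CH:3]([C:1](=O)O)/[CH:7]=[CH:5]\[CH3:2]`: C1 is the carboxyl carbon, attached to C3; C3 carries a methyl group and is attached to C7; C7 and C5 are the two alkene carbons; C2 is the methyl carbon at the end of the chain, and H2 is one of its hydrogens.

What has to happen, reading from the drawn structures. C2-H2 breaks and C1-H2 forms, so the hydrogen ends up on the carboxyl carbon. C1-C3 breaks, which cuts the carboxyl group off the chain. In the chain, C5-C2 rises to a double bond, C5-C7 drops to a single bond, and C7-C3 rises to a double bond. The products are the diene `C=C/C=C/C` and formic acid, `O=CO`. Whole thing written out: `C[CH:3]([C:1](=O)O)/[CH:7]=[CH:5]\[CH3:2]>>C/[CH:3]=[CH:7]/[CH:5]=[CH2:2].O=[CH:1]O`.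

Open questions for later use. How high is the barrier for this one step? What does the reaction energy come to? And how does the number depend on the level that is named with it?

Convention for the energies: the level is B3LYP-D3(BJ)/def2-SVP in the gas phase and the energies are given in electronic energy, unless something else is named; a barrier is counted from the minimum at the reactant end of the path. All stationary points were optimised there, and the other two levels are single points on those structures.

For the reaction energy at the geometry's own level the calculation finds a reaction energy of 24.5 kcal/mol in electronic energy between the minima at the two ends of the path at B3LYP-D3(BJ)/def2-SVP in the gas phase. For the climb across all three levels, the barrier in electronic energy above the minimum at the reactant end of the path in the gas phase, always with the saddle point and the minima on both sides as optimised at B3LYP-D3(BJ)/def2-SVP, comes to 61.0 kcal/mol at B3LYP-D3(BJ)/def2-SVP, 66.5 kcal/mol at M06-2X/def2-TZVP and 67.6 kcal/mol at ωB97M-V/def2-TZVP.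

Now level by level. With the Minnesota level, going from B3LYP-D3(BJ)/def2-SVP to M06-2X/def2-TZVP//B3LYP-D3(BJ)/def2-SVP, in electronic energy in the gas phase, raises the barrier, counted from the minimum at the reactant end of the path, by 5.5 kcal/mol. Its end-to-end value is a reaction energy of 24.6 kcal/mol in electronic energy between the minima at the two ends of the path at M06-2X/def2-TZVP//B3LYP-D3(BJ)/def2-SVP in the gas phase. With the range-separated level, going from B3LYP-D3(BJ)/def2-SVP to ωB97M-V/def2-TZVP//B3LYP-D3(BJ)/def2-SVP, in electronic energy in the gas phase, raises the barrier, counted from the minimum at the reactant end of the path, by 6.6 kcal/mol. The end-to-end value there is a reaction energy of 25.6 kcal/mol in electronic energy between the minima at the two ends of the path at ωB97M-V/def2-TZVP//B3LYP-D3(BJ)/def2-SVP in the gas phase.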